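At the reactant end of the path, every bond still stands as drawn on the left of this reaction: `C[N+:7](=[CH2:4])[CH2-:5].COC(OC)[C:8]#[CH:6]>>COC(OC)[C:8]1=[CH:6][CH2:4][N:7](C)[CH2:5]1`. As drawn, from left to right, this step is a 1,3-dipolar cycloaddition of an azomethine ylide to an alkyne.

Read the left side atom by atom. N7 carries a methyl group and a formal positive charge. It is joined by a double bond to the methylene carbon C4 and by a single bond to C5, a carbon with two hydrogens and a formal negative charge. In the second molecule, C6 and C8 share a triple bond. C6 carries one hydrogen, and C8 carries a carbon that bears two methoxy groups.

On the right side the two molecules have become one, with a five-membered ring that runs through C4, C6, C8, C5 and N7 and back to C4. Two bonds form, C4-C6 and C5-C8. C4-N7 drops to a single bond, and C6-C8 is drawn double on the right. The formal charges on N7 and C5 are gone from the drawing.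

Each new bond joins a carbon of one molecule to a carbon of the other, so two pairs of atoms need watching along the path. Bond orders are Wiberg bond orders in the IAO basis. For the energies, the level is B3LYP-D3(BJ)/def2-SVP in the gas phase, the energies are given in electronic energy and a barrier is counted from the complex of the two partners, unless something else is named. The bonds to look at are C4-C6 and C5-C8. In the calculation, 1% into the stretch of the path in which the bonds change, the electronic energy at B3LYP-D3(BJ)/def2-SVP in the gas phase stands at 1.4 kcal/mol above the complex of the two partners; C4-C6 is 2.83 Å long (bond order 0.08), C5-C8 is 2.80 Å long (0.07).

Where does the transition state lie on this path? The transition state lies at 24% of the stretch of the path in which the bonds change.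

How far have the two forming bonds changed at that transition state? The two forming bonds have made 16% of their change in bond order at the transition state, on average: by that measure (under 40% early, over 60% late) it is early; where it lies on the way, in per cent of the stretch, is another measure. The path has a single stage.

How high is the barrier on this path? The climb comes out as a barrier of 2.3 kcal/mol above the complex of the two partners, in electronic energy at B3LYP-D3(BJ)/def2-SVP in the gas phase. Beside it stands a barrier of 3.0 kcal/mol above the complex of the two partners, in electronic energy at ωB97M-V/def2-TZVP//B3LYP-D3(BJ)/def2-SVP in the gas phase.

Where do C4-C6 and C5-C8 stand near the close of the stretch, with the ring of C4, C6, C8, C5 and N7 in view? Here the computed path has this to say of the two atom pairs: 99% into the stretch of the path in which the bonds change, the electronic energy at B3LYP-D3(BJ)/def2-SVP in the gas phase stands at 63.9 kcal/mol below the complex of the two partners; C4-C6 is 1.58 Å long (bond order 0.98), C5-C8 is 1.57 Å long (0.96). From the point at 99% of that stretch the energy has 17.6 kcal/mol yet to fall to the minimum at the product end of the path. For the step as a whole, the calculation gives a reaction energy that comes to -81.5 kcal/mol between the minima at the two ends of the path, in electronic energy at B3LYP-D3(BJ)/def2-SVP in the gas phase.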